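Start with the groups you can read off the drawing, `FC(F)(F)[C:3]1=[CH:5][CH2:4]O[CH2:1]1>>FC(F)(F)[c:3]1[cH:5][cH:4]o[cH:1]1.[H][H]`: the ring oxygen stands next to both C4 and C1, and a trifluoromethyl group sits on C3, right beside C1. The step drawn here, read from left to right, is a loss of dihydrogen from a five-membered ring (a 1,4-elimination across the ring). What do you have on the left? One molecule, `FC(F)(F)[C:3]1=[CH:5][CH2:4]O[CH2:1]1`, a five-membered ring whose one ring double bond joins C3 and C5, with C4 and C1 as its two methylene carbons. And on the right? Two molecules: the furan `FC(F)(F)[c:3]1[cH:5][cH:4]o[cH:1]1`, still carrying its trifluoromethyl group, and dihydrogen, `[H][H]`. Which bonds are gone? C4-H4 and C1-H1 break, so each methylene carbon gives up one of its two hydrogens. Which bond is new between named atoms? H4-H1 forms. Now write the furan with localised double bonds, and you can follow the ring carbons: C4-C5 rises to a double bond, C3-C1 rises to a double bond, and C5-C3 drops to a single bond. The class is one in which one molecule becomes two; the geometries, the harmonic frequencies and the energies all come from one level, B3LYP-D3(BJ)/def2-SVP in the gas phase; each reaction energy is the difference between the separate, relaxed molecules of the two sides: what the product side has, less what the reactant side has; each species counts as an ideal gas at 1 atm, 298.15 K. The correction of this step is -14.4 kcal/mol: its reaction energy is 12.8 kcal/mol in electronic energy and -1.6 kcal/mol in free energy. One molecule ends as two, so vibration has turned into free motion: the entropy term alone comes to -8.3 kcal/mol; the remaining -6.1 kcal/mol of the correction comes from zero-point energy and thermal enthalpy. Over all 8,144 computed steps in which one molecule becomes two, whatever their class, none larger than 24 non-hydrogen atoms, around a median of -15.1 kcal/mol, four in five of the corrections lie from -17.1 kcal/mol to -13.3 kcal/mol; for a step whose class is not counted, that gives: electronic reaction energy less 15.1 kcal/mol, margin 2.0 kcal/mol. The margin is too narrow for some kinds of splitting, though, which take off about 18 kcal/mol. In this one class 210 steps are counted: median correction -14.7 kcal/mol, four fifths of them between -15.8 kcal/mol and -14.0 kcal/mol; this step lies inside that range. Knowing the class sharpens the estimate: take 14.7 kcal/mol off the electronic reaction energy of a further step to reach the one in free energy, margin 1.1 kcal/mol (how far that range reaches from its median); a margin here is on the correction alone, not on the reaction energy's own accuracy. The coarser rule, worked on this step, gives -2.3 kcal/mol where the calculation has -1.6 kcal/mol: 0.7 kcal/mol apart, inside the coarser rule's margin of 2.0 kcal/mol. The class's rule, worked likewise: 12.8 kcal/mol less 14.7 kcal/mol gives -1.9 kcal/mol, 0.3 kcal/mol from the computed -1.6 kcal/mol, inside the class's margin of 1.1 kcal/mol; here the class's rule comes nearer.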